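`CC[C@H:2](COC(C)=O)[C:4](=O)[N:9]=[N+:5]=[N-:7]>>CC[C@H:2](COC(C)=O)[N:9]=[C:4]=O.[N:5]#[N:7]`

`CC[C@@H:2](C(C)C)[C:4](=O)[N:9]=[N+:5]=[N-:7]>>CC[C@@H:2](C(C)C)[N:9]=[C:4]=O.[N:5]#[N:7]`

The two reactions drawn here belong to one class: read from left to right, each is a Curtius rearrangement.

The single change between the two structures is the group on C2: an acetoxymethyl group in the acetoxymethyl member, an isopropyl group in the isopropyl member. The acetoxymethyl group is bonded to C2 through its methylene carbon, and that carbon carries the oxygen of an acetate ester. The isopropyl group is bonded to C2 through its central carbon, which carries two methyl groups. Everything else is shared. Each molecule is an acyl azide: C2 also holds an ethyl group and a hydrogen and is bonded to the carbonyl carbon C4, and C4 holds the azide chain, with N9 on C4, N5 in the middle and N7 at the free end. In both members, C2-N9 forms, C2-C4 breaks and N9-N5 breaks. C4-N9 rises to a double bond, and N5-N7 rises to a triple bond. Note for later: the changed group sits directly on C2, an atom that loses one bond and gains another. The products are an isocyanate, with the chain C2, N9, C4, oxygen and each member's own group still on C2, and dinitrogen, made of N5 and N7.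

The energies in both media rest on the geometries optimised in the gas phase; which barrier is the lower is said only for gaps over 1.0 kcal/mol; either member's barrier starts from the reactant at its lowest located minimum; the barriers are given in electronic energy, all of them at B3LYP-D3(BJ)/def2-SVP.

The acetoxymethyl member's barrier stands at 35.2 kcal/mol and the isopropyl member's at 33.8 kcal/mol in the gas phase; the isopropyl member's is the lower by 1.4 kcal/mol.

In a conductor-like polarizable continuum model of acetonitrile the barrier is 33.8 kcal/mol for the acetoxymethyl member and 32.4 kcal/mol for the isopropyl member: the isopropyl member has the lower barrier, by 1.4 kcal/mol.

With the change of medium the acetoxymethyl member's barrier moves by -1.4 kcal/mol and the isopropyl member's by -1.4 kcal/mol: taken as the isopropyl member's barrier less the acetoxymethyl member's, the gap is -1.4 kcal/mol before the change and after, the same to the tenth.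

For the 238 pairs counted in this class, which 183 reactions make up, barriers move by 1.4 kcal/mol in the median, gaps by 0.3 kcal/mol, each taken without its sign; in eight of ten pairs the gap moves by 0.7 kcal/mol at most; 100 of the pairs have a gap that is called in the gas phase: in the conductor-like model of acetonitrile the order is kept in 85 of these, turned round in none and too close to call in 15; this pair is one of those counted.

Turning to a further pair of the class, what the gap is in the gas phase serves as the estimate in the conductor-like model of acetonitrile, and eight of ten stay within 0.7 kcal/mol of that; a single barrier is another matter: its median move, 1.4 kcal/mol, is at least twice the gap's, 0.3 kcal/mol; how true the continuum model is lies outside these numbers.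

This pair's gap moves by 0.0 kcal/mol, within the allowance of 0.7 kcal/mol; and the order stands: the lower barrier is the isopropyl member's in the gas phase and in the conductor-like model of acetonitrile.

How often such an estimate holds was counted on some computed cases of the class; for further cases it may hold less often.

On the same geometries the more reliable ωB97M-V/def2-TZVP gives gas-phase barriers of 27.2 kcal/mol for the acetoxymethyl member and 25.5 kcal/mol for the isopropyl member.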